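Hydrogen member: `CC[C:2](CC)=[O+:9][O-:4].[OH2:1]>>CC[C:2](CC)([O:9][OH:4])[OH:1]`

Methyl member: `CC[C:2](CC)=[O+:9][O-:4].C[OH:1]>>CC[C:2](CC)([O:9][OH:4])[O:1]C`

The pair shown is made of two reactions of a single class: each time, from left to right as drawn, an addition of the O-H bond of a single water or alcohol molecule across a carbonyl oxide, computed in the gas phase.

One change separates the two structures: the group on O1 is a hydrogen in the hydrogen member and a methyl in the methyl member. On the left of each reaction stand two molecules: the carbonyl oxide, with C2 doubly bonded to O9 and O9 bonded to O4, and the molecule that carries O1, which is water in the hydrogen member and methanol in the methyl member. On the right stands one molecule. It has two bonds that the left-hand side lacks, C2-O1 and O4-H1, and O1-H1 is gone. C2-O9 drops to a single bond, and the formal charges on O9 and O4 are gone as well. The changed group sits directly on O1, an atom whose bonds change, on both sides: on the left O1 holds it and H1, on the right O1 holds it and C2.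

Reaction energies are ranked with their signs, the more negative being the lower, and not ranked at 1.0 kcal/mol or less apart; only the kind of energy changes; level and medium stay B3LYP-D3(BJ)/def2-SVP and the gas phase; for both members the reaction energy is taken between the separate, relaxed molecules of the two sides, right-hand side less left-hand side; neither kind of energy has structures of its own: structures and harmonic frequencies are those of B3LYP-D3(BJ)/def2-SVP; in the free energies the temperature is 298.15 K and each molecule is an ideal gas at 1 atm; both reactions join two molecules into one; the entropy lost with the free motion of two molecules enters only the free energy, with a plus sign.

In electronic energy the reaction energy of the hydrogen member is -44.9 kcal/mol and that of the methyl member -43.7 kcal/mol; the two differ by 1.2 kcal/mol, with the hydrogen member the lower.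

The hydrogen member has a reaction energy of -29.7 kcal/mol in free energy, the methyl member one of -27.7 kcal/mol: a difference of 2.0 kcal/mol, and the hydrogen member lies lower.

The methyl member's reaction energy less the hydrogen member's equals the energy of an exchange on paper, in which the methyl member's reaction runs forwards and the hydrogen member's backwards.

From electronic energy to free energy, +15.2 kcal/mol is the shift of the hydrogen member's reaction energy and +16.0 kcal/mol that of the methyl member's; the difference between the two changes by 0.8 kcal/mol, from +1.2 kcal/mol to +2.0 kcal/mol.

In this class, where 156 pairs of 119 reactions are counted, 0.6 kcal/mol is the median size of a difference's change, 15.4 kcal/mol that of a reaction energy's shift; in eight pairs out of ten the change is 1.3 kcal/mol or less; for the 99 pairs that can be ranked in electronic energy, the ranking in free energy is the same in 90, reversed in 1 and too close to call in 8; this pair is one of the pairs counted for the class.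

If a further pair from the class is to be judged, the difference in electronic energy is kept as the estimate in free energy, with 1.3 kcal/mol either way covering eight cases out of ten; of the 99 ranked pairs the ranking survives in 90; one reaction energy alone shifts by 15.4 kcal/mol in the median, at least double the 0.6 kcal/mol of a difference; agreement between the two settings is counted; the accuracy of the harmonic treatment is a separate matter.

Carried over unchanged, this pair's difference would be off by 0.8 kcal/mol, within the 1.3 kcal/mol allowed; the ranking is the same both times: the hydrogen member lies lower in electronic energy and in free energy.

How often such an estimate holds was counted on some computed cases of the class; for further cases it may hold less often.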